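A: In `[CH:4]#[N+:9][NH-:5].CS(=O)(=O)[C:1](C)=[CH2:2]>>CS(=O)(=O)[C@@:1]1(C)[CH:4]=[N:9][NH:5][CH2:2]1`, which bonds have to be made and broken, and how high is the barrier?

B: Two bonds have to be made: C4-C1 forms and N5-C2 forms. None has to be broken outright, and the other changes are changes of order: C4-N9 drops to a double bond and C1-C2 drops to a single bond. The link N9-N5 is drawn single on both sides of the arrow, so the drawing shows no change there.

Now look at what each partner brings. The left partner is a chain of three atoms. C4 carries one hydrogen and is joined to N9 by a triple bond; N9 bears a positive formal charge, and N5 carries one hydrogen and a negative formal charge. The right partner is an alkene. C1 bears a methyl group and a methylsulfonyl group, and C2 is a plain methylene end.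

Each end of the chain has to bond to one end of the alkene: C4 bonds to the substituted carbon C1, and N5 bonds to the methylene carbon C2. The drawn product is a ring of five atoms, running C1, C4, N9, N5, C2 and back to C1. In that ring C4 keeps its hydrogen and stands in a double bond to N9, N5 keeps its hydrogen, and the formal charges are gone. C1 is now a stereocentre, bearing the methyl group, the methylsulfonyl group, C4 and C2.

At the saddle point the reacting atoms form a ring of five atoms.

No structure was relaxed in a solvent: each number there rests on single points at the gas-phase geometries and is set against the gas phase; energies are electronic, at B3LYP-D3(BJ)/def2-SVP, the barrier counted from the complex of the two partners; 0.5 kcal/mol or less counts as about the same.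

The calculation finds a barrier of 9.4 kcal/mol in the gas phase.

In the conductor-like model acetonitrile lowers the barrier by 0.5 kcal/mol and toluene lowers it by 0.2 kcal/mol: both count as about the same as in the gas phase.

In SMD acetonitrile lowers the barrier by 0.7 kcal/mol and toluene lowers it by 0.4 kcal/mol: the second counts as about the same as in the gas phase.

For each solvent the two continuum models, the conductor-like one and SMD, give barriers within 0.5 kcal/mol of each other.

The charges are IAO charges.

The labelled atoms are C4, N9 and N5 of the three-atom chain and C1 and C2 of the alkene, and at them C4-C1 forms, N5-C2 forms, C4-N9 drops to a double bond and C1-C2 drops to a single bond, while N9-N5 is drawn single on both sides.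

Signs aside, the labelled atoms bear 0.20 e less charge at the transition state than at the reactant end of the path.

Take 100 steps computed alike whose labelled atoms bear over 0.10 e less charge, signs aside, at the transition state: acetonitrile in the conductor-like model lowers the barrier in 31 of them, leaves it about the same in 36 and raises it in 33; this step is among the 36 with about the same barrier; in SMD acetonitrile lowers this step's barrier.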